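Notes to self, starting from what the forecaster saw: `CC[B:6](CC)[CH2:1][C:7](C(F)(F)F)=[O:9]>>CC[B:6](CC)[O:9][C:7](C(F)(F)F)=[CH2:1]`. The step drawn here, read from left to right, is a 1,3-shift of boron from carbon to oxygen in an alpha-boryl ketone. The forecaster pictured the lone pair of O9 filling the empty p orbital on B6 during the stretch of B6-C1. Electron density from that breaking bond should drift into the new pi bond between C1 and C7.

Reading the drawing: B6 carries two ethyl groups and starts on C1. C7 carries the trifluoromethyl group and O9. On the right of the arrow, B6 is bonded to O9, C7-O9 has dropped to a single bond and C1-C7 is the double bond.

Back to the reasoning. The forecaster reasoned that the two ethyl groups would leave boron Lewis acidic enough to be drawn toward O9 even in the reactant. That primed starting geometry should lower the barrier. The forecaster argued that the trifluoromethyl group would make the oxygen a weaker donor but the product much more stable relative to the ketone. A strongly downhill step with a polar transition state should have that transition state displaced toward the reactant side. The forecaster expected B6-C1 to be stretched only moderately beyond a normal single bond. B6-O9 should still be long at the transition state, clearly longer than in the product. The forecaster concluded that the primed reactant, the accessible empty orbital on boron and the push from the trifluoromethyl group would keep the barrier down and the transition state early.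

Now the calculation. For everything below, energies are given in free energy (low modes after Grimme, 1 atm) at ωB97M-V/def2-TZVP//B3LYP-D3(BJ)/def2-SVP in the gas phase and a barrier is counted from the minimum at the reactant end of the path, unless something else is named. The path runs in one stage. Taken from end to end, the step has a reaction energy that comes to -20.0 kcal/mol between the minima at the two ends of the path, in free energy (low modes after Grimme, 1 atm) at ωB97M-V/def2-TZVP//B3LYP-D3(BJ)/def2-SVP in the gas phase. Getting over the top takes a barrier that comes to 12.3 kcal/mol above the minimum at the reactant end of the path, in free energy (low modes after Grimme, 1 atm) at ωB97M-V/def2-TZVP//B3LYP-D3(BJ)/def2-SVP in the gas phase. The blind forecast of 12.0 kcal/mol for the barrier in free energy (low modes after Grimme, 1 atm) above the minimum at the reactant end of the path at ωB97M-V/def2-TZVP//B3LYP-D3(BJ)/def2-SVP in the gas phase came out 0.3 kcal/mol too low, which counts as a hit.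

Next, the geometry, starting with the bond that breaks. The reactant has a B6-C1 distance of 1.60 Å at the reactant end of the path. The optimised saddle structure has a B6-C1 distance of 1.83 Å at the transition state. The forecast of 2.05 Å for B6-C1 came out 0.22 Å too long.

Same exercise for the bond that forms on the oxygen side. The computed product has a B6-O9 distance of 1.38 Å at the product end of the path. Back on the saddle structure, the calculation has a B6-O9 distance of 1.63 Å at the transition state. The forecast of 1.85 Å for B6-O9 came out 0.22 Å too long.

Lengths alone leave open how far each bond has come, so I want the electronic side too. A note on conventions: bond orders are Wiberg bond orders in the IAO basis and charges are IAO charges, at B3LYP-D3(BJ)/def2-SVP. The two bonds drawn as changing show a bond order of 0.65 for B6-O9 at the transition state and a bond order of 0.61 for B6-C1. Along the chain from C1 to O9 the structure has a bond order of 1.27 for C1-C7 and a bond order of 1.45 for C7-O9.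

Charges next, each atom read against its own starting value. The reactant has B6 with a charge of 0.36 e at the reactant end of the path, and the saddle structure has B6 with a charge of 0.31 e at the transition state. On the oxygen, the reactant has O9 with a charge of -0.36 e at the reactant end of the path, and the saddle structure has O9 with a charge of -0.31 e at the transition state.

Last question: where on the path the saddle point lies. B6-O9 has covered 55% of the way to its product bond order, and B6-C1 has covered 36% of the way to its product bond order. At the transition state, B6-O9 is further along than B6-C1. The two forming and breaking bonds have made 46% of their change in bond order on average at the transition state. The blind forecast that the transition state would be early does not hold: the saddle point is central.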